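Seeing `[Cl:7][c:5]1nc(c(=O)n2[C@@H](CC(C)(C)c21)C(NCc1ccc(cc1)/C(N)=N\[H])=O)N[C@@H](C)COC.C[S-:8]>>[H]/N=C(\c1ccc(CNC(=O)[C@H]2n3c(c(n[c:5]([S:8]C)c3C(C)(C2)C)N[C@@H](C)COC)=O)cc1)N.[Cl-:7]`, the forecaster reasoned that the ring nitrogen beside C5 could take up negative charge as the sulfur adds. What happens here is an attack of an anion at an aromatic carbon that carries a halogen. What, then, has to be known about the ring? The forecaster thought the ring carbonyl should offer some further stabilisation. The forecaster argued that the exocyclic amino group and the lactam nitrogen would donate electron density into the ring. The forecaster concluded that the ring would be only moderately activated.

And the two anions? Methanethiolate should be strongly nucleophilic yet fairly stabilised, and chloride should be a good leaving group. What holds the anion before it attacks? The forecaster expected the amide, amidine or amino hydrogens to hold it, and it reasoned that giving up part of this hold should raise the barrier.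

What should the transition state look like? The forecaster pictured one transition state with sulfur and chlorine both partly bonded to a nearly tetrahedral C5. The forecaster reasoned that the poorly activated ring should bring the sulfur quite close, short of a full bond. The forecaster expected C5-Cl7 to be moderately stretched because chloride should leave together with sulfur addition.

The neural network potential OrbMol v2 provided both energies and geometries. The scale is gas-phase electronic energy, from the complex of the two partners. How high, then, is the climb? The calculation arrives at a barrier that comes to 16.0 kcal/mol. The blind guess of 17.0 kcal/mol for the barrier came out 1.0 kcal/mol too high. And how far apart in energy do the two sides lie? The step comes with a -35.4 kcal/mol reaction energy from one end of the path to the other, the products lying together as one complex. The start is one located arrangement of the partners, in one conformer, which need not be the lowest.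

Now the bonds. Charges and Wiberg bond orders were computed with GFN2-xTB. What yardstick is there for the new bond? The product has C5-S8 at 1.77 Å at the product end of the path, and the saddle point has C5-S8 of length 2.13 Å at the saddle point. The forecast of 2.15 Å for C5-S8 was 0.02 Å too long. How much bond is present at that distance? The computed structure has a bond order of 0.55 for C5-S8.

And the bond that breaks: how much of it remains? The saddle point shows a bond order of 0.81 for C5-Cl7. What do its lengths say? The reactant has a C5-Cl7 separation of 1.73 Å at the start of the path, and the saddle point has a C5-Cl7 distance of 1.87 Å at the transition state. The forecast of 2.10 Å for C5-Cl7 ended up 0.23 Å too long. The potential was fitted to ωB97M-V with def2-TZVPD. To agree with DFT on like steps, the energy of the saddle point was lowered by three tenths of a kcal/mol.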